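`CC(C)(C)[C:4]1=[C:2](Cl)[CH2:1][N:9]=[N:3][CH2:8]1>>CC(C)(C)[C:4]([C:2](Cl)=[CH2:1])=[CH2:8].[N:9]#[N:3]`

`C[Si](C)(C)[C:4]1=[C:2](Cl)[CH2:1][N:9]=[N:3][CH2:8]1>>C[Si](C)(C)[C:4]([C:2](Cl)=[CH2:1])=[CH2:8].[N:9]#[N:3]`

Taken from left to right as drawn, the one reaction is a retro-Diels-Alder loss of dinitrogen from a 3,6-dihydropyridazine to a diene and so is the other.

The tert-butyl member and the trimethylsilyl member take the same ring apart at the same two places. On the left-hand side of each stands one six-membered ring of four carbons and two nitrogens, running C1, C2, C4, C8, N3, N9 and back to C1. Chlorine sits on C2, C1 and C8 are methylene carbons, and the ring holds two double bonds, C2-C4 and N3-N9. On the right-hand side of each stand two separate molecules: dinitrogen, made of N3 and N9, and an open-chain diene running C1, C2, C4, C8. C1-N9 breaks and C8-N3 breaks, which opens the ring and frees the two nitrogens. C1-C2 rises to a double bond, C4-C8 rises to a double bond, and C2-C4 drops to a single bond. N3-N9 is double on the left-hand side and triple on the right-hand side. The one group that is changed stands on C4 on both sides: a tert-butyl group in the tert-butyl member, a trimethylsilyl group, attached through its silicon, in the trimethylsilyl member. That places it directly on an atom whose bonds change, with C2 and C8 as its neighbours in the chain.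

The four numbers rest on the structures optimised in the gas phase; both reaction energies are defined alike: the difference between the separate, relaxed molecules of the two sides, with the left-hand side subtracted; only the medium changes; the reaction energies stay electronic and at B3LYP-D3(BJ)/def2-SVP; reaction energies are ranked with their signs, the more negative being the lower, and not ranked at 1.0 kcal/mol or less apart.

For the reaction energy in the gas phase the calculation returns -29.8 kcal/mol for the tert-butyl member and -27.6 kcal/mol for the trimethylsilyl member: the tert-butyl member is lower in reaction energy by 2.2 kcal/mol.

In a conductor-like polarizable continuum model of acetonitrile the tert-butyl member shows a reaction energy of -26.2 kcal/mol, the trimethylsilyl member one of -24.1 kcal/mol: a difference of 2.1 kcal/mol, and the tert-butyl member lies lower.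

The difference, the trimethylsilyl member's reaction energy less the tert-butyl member's, is what a formal exchange would cost or give: the trimethylsilyl member's reaction forwards together with the tert-butyl member's backwards.

The step from the gas phase to the conductor-like model of acetonitrile changes the reaction energy of the tert-butyl member by +3.6 kcal/mol and that of the trimethylsilyl member by +3.5 kcal/mol; the difference between the two changes by 0.1 kcal/mol, from +2.2 kcal/mol to +2.1 kcal/mol.

Within the class (315 counted pairs from 253 reactions), a reaction energy shifts by 3.2 kcal/mol in the median, a difference by 0.4 kcal/mol (sizes only); eight in ten differences change by 0.8 kcal/mol at most; ranking is possible in the gas phase for 240 pairs: in the conductor-like model of acetonitrile the ranking comes out the same in 221, opposite in 1, too close to call in 18; this pair is part of that count.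

For one more pair from the class, take the difference as it stands in the gas phase and use that value in the conductor-like model of acetonitrile: eight pairs out of ten stay within 0.8 kcal/mol; the lower member stays the lower in 221 of 240 pairs that can be ranked; single reaction energies are shifted at least twice as much, 3.2 kcal/mol against 0.4 kcal/mol in the median; the accuracy of the continuum model is not what these counts test.

This pair: a change of 0.1 kcal/mol in the difference, within the 0.8 kcal/mol that covers eight pairs in ten; and the tert-butyl member keeps the lower reaction energy from the gas phase to the conductor-like model of acetonitrile.

How often such an estimate holds was counted on some computed cases of the class; for further cases it may hold less often.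

B3LYP-D3(BJ)/def2-SVP puts the gas-phase reaction energies too high: on the same geometries ωB97M-V/def2-TZVP gives -36.0 kcal/mol for the tert-butyl member and -33.8 kcal/mol for the trimethylsilyl member.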